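Which bonds have to be made and broken in `CC(C)[C:2]1([S@@:3](C)=[O:4])CC[CH2:6]1>>CC(C)[C:2]1=[CH:6]CC1.C[S:3][OH:4]`? As drawn, from left to right, this step is a sulfoxide syn elimination. Take the new bond: H6-O4 forms. Two bonds break, H6-C6 and C2-S3, and C2-C6 rises to a double bond. What is the molecule on the left? It is a cyclobutane, a ring of four carbons, and one of those ring carbons carries both an isopropyl group and a methylsulfinyl group. Where are the reacting atoms? C2 is that substituted ring carbon, and it bears no hydrogen. S3 is the sulfur of the methylsulfinyl group, a stereocentre as drawn, and O4 is its oxygen, drawn with a double bond to S3. C6 is the ring methylene next to C2, and H6 is one of its two hydrogens. Follow the drawn bonds from O4 and you pass S3, C2 and C6 to reach H6, so the two ends of that chain are the two atoms of the new bond. What stands on the right? You have two molecules there. One is `CC(C)[C:2]1=[CH:6]CC1`, a cyclobutene with its double bond between C2 and C6, where C6 has one hydrogen left. The other is `C[S:3][OH:4]`, methanesulfenic acid, in which the former H6 is bonded to O4 and the link between S3 and O4 is drawn single. For both reaction energies the reactant side's energy is taken off the product side's: a difference between the separate, relaxed molecules of the two sides; the class is one in which one molecule becomes two; the level is B3LYP-D3(BJ)/def2-SVP in the gas phase, for geometries and harmonic frequencies too; free energies are for ideal gases at 298.15 K, each species at 1 atm; the entropy term of a correction is minus that temperature times the change of entropy, so a loss of entropy gives it a plus sign. This step has an electronic reaction energy of 16.7 kcal/mol; in free energy it stands at -0.3 kcal/mol: a correction of -17.0 kcal/mol. One molecule ends as two, so vibration has turned into free motion: the entropy term alone comes to -14.6 kcal/mol; zero-point energy and thermal enthalpy make up the other -2.4 kcal/mol of the correction. Over 8,900 computed steps of every class in which one molecule becomes two (up to 27 non-hydrogen atoms), the median of the corrections is -15.2 kcal/mol and four in five fall between -17.1 kcal/mol and -13.4 kcal/mol; where no class is known, the rule by the count of molecules serves: take 15.2 kcal/mol off the electronic reaction energy and keep a margin of 1.9 kcal/mol. The margin is too narrow for some kinds of splitting, though, which take off about 18 kcal/mol. The 127 steps counted for this class have their median correction at -15.7 kcal/mol, and four in five of the corrections lie between -17.3 kcal/mol and -14.5 kcal/mol; the step told here stands inside that range. With the class known, take 15.7 kcal/mol off a further step's electronic reaction energy to get the one in free energy, with a margin of 1.6 kcal/mol (how far that range reaches from its median: at least four in five of the counted steps stay within that margin); it is the correction's spread that the margin measures: how accurate the reaction energy is at this level is another matter. Here the rule by the count of molecules yields 1.5 kcal/mol and the calculation -0.3 kcal/mol: a gap of 1.8 kcal/mol, inside that rule's margin of 1.9 kcal/mol. The class's rule, worked likewise: 16.7 kcal/mol less 15.7 kcal/mol gives 1.0 kcal/mol, and that lies 1.3 kcal/mol from the computed -0.3 kcal/mol, inside the class's margin of 1.6 kcal/mol; on this step the class's rule is the closer of the two. On the same geometries the more reliable ωB97M-V/def2-TZVP gives this step an electronic reaction energy of +22.2 kcal/mol. In free energy that makes +5.2 kcal/mol, which is uphill, not downhill.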